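Two bonds change hands when this ring contracts: `C[c:7]1[n:1][cH:4][c:6](C)[n:3]1O>>C/[C:7]([N:1]1[CH:4]=[C:6]1C)=[N:3]\O`. The starting material is a five-membered ring with two nitrogen atoms, two methyl groups and a hydroxyl group on one nitrogen. The product is a three-membered ring of one nitrogen and two carbons, whose nitrogen carries an open chain ending in an oxime group. As drawn, C6-N1 forms and N3-C6 breaks.

The IAO charges on the labelled atoms, at B3LYP-D3(BJ)/def2-SVP, in e, each at the reactant end of the path, at the transition state and at the product end: C6 0.02, 0.10, 0.14; N3 0.07, -0.22, -0.19; C7 0.18, 0.24, 0.23; N1 -0.33, -0.31, -0.29; C4 -0.10, -0.02, -0.10. N3 is the nitrogen that bears the hydroxyl group; in the starting ring it sits between the two methyl-bearing carbons, and in the product it is the oxime nitrogen. In the calculation, the largest shift toward negative charge among the labelled atoms on the way to the transition state is N3's: 0.29 e. Of the whole shift in charge on the labelled atoms the larger part lies before the transition state.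

Again reactant end, transition state, product end of the path: the Wiberg orders (IAO basis, at B3LYP-D3(BJ)/def2-SVP) of the bonds that change: C6-N1 0.05, 0.60, 0.89; N3-C6 1.16, 0.13, 0.01; C6-C4 1.55, 1.86, 1.93; N3-C7 1.19, 1.64, 1.76; C7-N1 1.54, 1.23, 1.07; C4-N1 1.29, 1.06, 0.89. N3-C6 ties the hydroxyl-bearing nitrogen to a methyl-bearing ring carbon, and C6-N1 joins that same carbon to the other ring nitrogen across the ring, which closes the three-membered ring. The computed bond orders show that at the transition state N3-C6, which breaks, has gone through 90% of its change in bond order, the most among the bonds that form or break, and C6-N1, which forms, through 66%, the least. N3 keeps its link to C7, the carbon with the other methyl group, drawn as the double bond of the oxime in the product. Added up over the changing bonds that end at one atom, the Wiberg orders at the reactant end of the path, at the transition state and at the product end come to: N3 (N3-C6 and N3-C7): 2.35, 1.77, 1.77, at the transition state neither lowest nor highest by as much as 0.10. For opening the five-membered ring at N3 and closing the small ring at N1, the calculation gives a 99.3 kcal/mol barrier in electronic energy above the minimum at the reactant end of the path at ωB97M-V/def2-TZVP//B3LYP-D3(BJ)/def2-SVP in the gas phase.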